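Question: how high is the barrier of the step `O/[N:4]=[CH:6]/[CH:5]=[CH:9]/O.[H][H]>>O[NH:4]/[CH:6]=[CH:5]/[CH2:9]O`, and what does its transition state look like?

Answer: the forecaster could see the structures, the bonds that change, the level and the medium, and it could see no number of the calculation. Partner A is `[H][H]`, which bears Ha and Hb, and partner B is `O/[CH:9]=[CH:5]/[CH:6]=[N:4]/O`, which bears N4, C5, C6 and C9. In partner B a hydroxyl group sits on N4, N4 is double-bonded to C6, C6 is joined to C5, C5 is double-bonded to C9, and C9 carries another hydroxyl group. The two hydrogen atoms go to the ends of that chain, Ha to N4 and Hb to C9. So C9-Hb and N4-Ha form, Ha-Hb breaks, N4-C6 drops to a single bond, C6-C5 rises to a double bond and C9-C5 drops to a single bond. Ha, Hb, C9, C5, C6 and N4 make up a ring of six atoms at the transition state.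

The forecaster reasoned that the hydrogen-hydrogen bond was strong and short and would have to stretch a great deal before the new bonds gained strength. It mistakenly expected the hydroxyl group on C9 to make that carbon electron rich, which could draw Hb over with proton-like character; an enol's hydroxyl group in fact enriches the far carbon, C5. The forecaster reasoned, also mistakenly, that N4 would accept Ha with hydride-like character because of its hydroxyl group and the electronegativity of nitrogen; that electronegativity makes nitrogen the more negative end of the C=N bond, suited to a proton rather than a hydride. In the forecaster's view, the polarization it had assumed should lower the barrier relative to a plain carbon diene. The forecaster expected the bond forming at C9 to be longer than the one forming at N4 because nitrogen is smaller. The forecaster pictured every changing bond as partly made and partly broken at the saddle point; it concluded that the transition state would be central.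

Now the calculation. For the energies, energies are given in electronic energy at ωB97M-V/def2-TZVP//B3LYP-D3(BJ)/def2-SVP in the gas phase, unless something else is named, and a barrier is counted from the separated molecules. The optimised saddle point has a single imaginary frequency of 1760i cm-1. In that mode, C9-Hb makes up 18% of the stretching of the three forming and breaking bonds in the imaginary mode, N4-Ha makes up 25% of the stretching of the three forming and breaking bonds in the imaginary mode and Ha-Hb makes up 57% of the stretching of the three forming and breaking bonds in the imaginary mode. Along the path the bonds change in one stage.

The cost of reaching this point divides into distortion and interaction. Partner A carries an electronic distortion energy of partner A of 30.1 kcal/mol at B3LYP-D3(BJ)/def2-SVP in the gas phase. Partner B carries an electronic distortion energy of partner B of 39.6 kcal/mol at B3LYP-D3(BJ)/def2-SVP in the gas phase. Between the two, the computed structure has an electronic interaction energy of -8.0 kcal/mol between the two distorted partners at the transition state at B3LYP-D3(BJ)/def2-SVP in the gas phase. The 30.1 kcal/mol of electronic energy to distort partner A, the 39.6 kcal/mol of electronic energy to distort partner B and the electronic interaction energy of -8.0 kcal/mol between them add up to the barrier of 61.7 kcal/mol in electronic energy above the separated molecules at B3LYP-D3(BJ)/def2-SVP in the gas phase. For the height of the step, the calculation gives a barrier of 66.2 kcal/mol in electronic energy above the separated molecules at ωB97M-V/def2-TZVP//B3LYP-D3(BJ)/def2-SVP in the gas phase. The blind forecast of 36.0 kcal/mol for the barrier in electronic energy above the separated molecules at ωB97M-V/def2-TZVP//B3LYP-D3(BJ)/def2-SVP in the gas phase came out 30.2 kcal/mol too low.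

The geometry of the ring comes next. The hydrogen molecule starts with Ha-Hb at 0.76 Å at the reactant end of the path, and the saddle point has Ha-Hb at 1.14 Å at the transition state. The carbon end of the transfer shows C9-Hb at 1.54 Å. The forecast of 1.50 Å for C9-Hb came out 0.04 Å too short, which counts as a hit. On this side the path ends with C9-Hb at 1.11 Å at the product end of the path. At the nitrogen end the optimised structure has N4-Ha at 1.26 Å at the transition state. The forecast of 1.38 Å for N4-Ha came out 0.12 Å too long. On that side the path ends with N4-Ha at 1.02 Å at the product end of the path.

The electrons are the remaining question. Here bond orders are Wiberg bond orders in the IAO basis and charges are IAO charges, at B3LYP-D3(BJ)/def2-SVP. The frontier orbitals of the two partners give a place to begin: the gap from the HOMO of partner B to the LUMO of partner A at B3LYP-D3(BJ)/def2-SVP, 7.8 eV, is smaller than the gap from the HOMO of partner A to the LUMO of partner B at B3LYP-D3(BJ)/def2-SVP, 10.9 eV. On the charges of the two partners, partner A has given up 0.05 e of charge at the transition state, and partner B has taken up 0.05 e of charge at the transition state.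

Around the ring, the saddle point carries a C9-Hb bond order of 0.45 at the transition state, an N4-Ha bond order of 0.54 and an Ha-Hb bond order of 0.34. The chain of heavy atoms carries an N4-C6 bond order of 1.43, a C6-C5 bond order of 1.37 and a C9-C5 bond order of 1.33.

The remaining item is how far each bond has come. C9-Hb stands at 48% of its change in bond order, N4-Ha stands at 59% of its change in bond order and Ha-Hb stands at 65% of its change in bond order. On average the three forming and breaking bonds stand at 58% of their change in bond order. The blind forecast that the transition state would be central holds: the saddle point is central.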